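Here is the molecule: `[C@@H:5]1([C@@H:4]([OH:6])[C@@H:10]([CH2:2][C@H:3]([OH:11])[CH2:8]1)[O:12]C(=O)c1cc(O)c(O)c(O)c1)[OH:7]`. Start at the benzene ring with its three hydroxyl groups, follow the carbonyl carbon to ester oxygen O12, and step onto C10, the first atom of the six-membered ring C10-C2-C3-C8-C5-C4. That ring is the moving part, and it also carries O11 on C3, O7 on C5 and O6 on C4. The step is a cyclohexane ring passing out of its chair. The ring starts as a chair and finishes as a twist-boat. Behind energies and coordinates stands OrbMol v2, a neural network potential. In the chair, O12 on C10 is axial, O11 on C3 is axial, O7 on C5 is equatorial and O6 on C4 is axial.

The forecaster first read the oxygens as a mixed picture: O12 and O11 shared a face and crowded each other, though the hydroxyl on O11 could donate a hydrogen bond to O12 or to the ester carbonyl. It noted that O6 and O12 pointed away from each other and gained little, while O7 and O6 sat gauche and could share a short hydrogen bond through H6 or H7. Taking plain cyclohexane as its yardstick, it reasoned that the axial groups already strained the start and that twisting would splay the oxygens on the shared face and release part of that strain. It also judged that the twist-boat offered sites where the hydroxyl chain could largely survive, perhaps with better angles, which pulled both the barrier and the end below the parent values. Against this it weighed the eclipsing along C4-C5 or C10-C4, the stretching of the hydrogen bond from O11 and the swing of the ester, and these costs held the barrier only a little under the parent value. It expected H6 and H7 to reorient along the path and the aromatic ester to stay mostly a spectator.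

The potential stands in for ωB97M-V in def2-TZVPD. Now to what the calculation found. Gas-phase electronic energy is meant, measured from the starting minimum. The ring makes a climb of 11.4 kcal/mol to the saddle point. One starting conformer underlies the barrier. For the barrier the guess came to 9.5 kcal/mol, 1.9 kcal/mol too low. The step ends 5.6 kcal/mol above its start. On end minus start the forecaster named 4.5 kcal/mol, which is 1.1 kcal/mol too low. The twist-boat then faces 5.8 kcal/mol for the reverse step. The ring's puckering amplitude moves from 0.55 Å through 0.58 Å at the top of the barrier to 0.75 Å. The group joined through C5-O7 turns as well, and a turn about C4-O6 comes with the motion. Whether this chair is the lower of the two was not computed. Other ways out of this chair, and the other chair, were not computed.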